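Student: In this azide and alkyne pair, how do I follow the two new ring bonds along the path, and where does the top of the climb lie?

Tutor: Begin with what the drawings show. The azide is `N#CC[N:1]=[N+:2]=[N-:5]`. N1 carries a methylene group that bears a cyano group, N2 is the middle nitrogen with the formal positive charge, and N5 is the terminal nitrogen with the formal negative charge. The alkyne is `COC[C:6]#[C:3]C`. It is an internal alkyne: C3 carries a methyl group, and C6 carries a methylene group that is linked to a methoxy group. The product is `COC[c:6]1[n:1](CC#N)[n:2][n:5][c:3]1C`, a ring of five atoms.

Now read the bonds. N1-C6 forms and N5-C3 forms, so the substituted nitrogen ends up next to the carbon with the methoxymethyl group, and the terminal nitrogen next to the carbon with the methyl group. The triple bond C6-C3 is drawn in the product as a ring bond between the two carbons.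

That leaves three questions. How many stages does the path have? Where on it does the transition state stand? And how do the two new bonds compare there?

Two conventions are needed for what comes next. For the bonds, by bond order is meant the Wiberg bond order in the IAO basis. For the energies, unless something else is named, an energy here is an electronic energy at B3LYP-D3(BJ)/def2-SVP in the gas phase, and a barrier is counted from the complex of the two partners.

On the number of stages, the path has a single stage. We can therefore walk along it from the reactant end and watch two things at each stop: the distance between N1 and C6, and the distance between N5 and C3, each with its bond order.

Take a stop on the way up and look at the two gaps between the azide ends and the alkyne carbons. In the calculation, 25% into the stretch of the path in which the bonds change, the electronic energy at B3LYP-D3(BJ)/def2-SVP in the gas phase stands at 21.7 kcal/mol above the complex of the two partners; N1-C6 is 2.24 Å long (bond order 0.22), N5-C3 is 2.24 Å long (0.24).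

Where is the top from here? According to the computed path, the transition state comes at 29% of the stretch of the path in which the bonds change. In terms of the bonds themselves, judged by how far the bond changes have come, the transition state is early. As for the comparison of the two new bonds, at the transition state, N5-C3 and N1-C6 are about equally far along.

How high is that top? The path's own level yields a barrier in electronic energy above the complex of the two partners at B3LYP-D3(BJ)/def2-SVP in the gas phase that comes to 21.9 kcal/mol. A single-point energy on the same geometries yields a barrier in electronic energy above the complex of the two partners at ωB97M-V/def2-TZVP//B3LYP-D3(BJ)/def2-SVP in the gas phase that comes to 24.9 kcal/mol.

Next, look for the place at which each new bond passes the midpoint of its change. For one, N5-C3 reaches half of its change at 54% of the stretch of the path in which the bonds change; for the other, N1-C6 reaches half of its change at 57% of that stretch.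

Finally go to the product end and look once again at the same two distances, now as bonds of the ring, and at the energy beside them: 97% into the stretch of the path in which the bonds change, the electronic energy at B3LYP-D3(BJ)/def2-SVP in the gas phase stands at 47.5 kcal/mol below the complex of the two partners; N1-C6 is 1.47 Å long (bond order 1.12), N5-C3 is 1.42 Å long (1.23).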